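`CC(C)/[CH:7]=[S+:1]/[O-:5].C1CC1[CH:8]=[CH2:2]>>CC(C)[C@H:7]1[S:1][O:5][C@H:8](C2CC2)[CH2:2]1`

`CC(C)/[CH:7]=[S+:1]/[O-:5].CC(C)O[CH:8]=[CH2:2]>>CC(C)O[C@H:8]1[O:5][S:1][C@H:7](C(C)C)[CH2:2]1`

One class holds both reactions shown: taken from left to right as drawn, either one is a 1,3-dipolar cycloaddition of a sulfine (a thiocarbonyl oxide) to an alkene.

One group separates the two drawings: the cyclopropyl member carries a cyclopropyl group on C8 of its alkene, and the isopropoxy member carries an isopropoxy group on that same carbon. On the left-hand side of each reaction stand two molecules. One is the sulfine, the same in both members, with C7 double-bonded to S1, O5 on S1 and an isopropyl group on C7; S1 is drawn with a plus charge and O5 with a minus charge. The other is the alkene, with C8 double-bonded to the methylene end C2. On the right-hand side stands one neutral molecule with a ring of five atoms, running C7, S1, O5, C8, C2 and back to C7. Two bonds are new there: C7-C2 and O5-C8. The C7-S1 double bond drops to a single bond, the C2-C8 double bond drops to a single bond, and the charges on S1 and O5 are gone. On both sides the changed group sits directly on C8, an atom whose bonds change. The cyclopropyl member joins C8 to a carbon of its three-membered ring. The isopropoxy member joins C8 to an oxygen that carries the isopropyl part, and on its right-hand side C8 bears two oxygens, O5 and that one.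

Either member's reaction energy is a difference between the separate, relaxed molecules of the two sides: right-hand side less left-hand side; lower means further towards the negative; at 1.0 kcal/mol or less apart, two reaction energies are too close to call; the four numbers rest on the structures optimised at B3LYP-D3(BJ)/def2-SVP; only the level changes; the reaction energies stay electronic and in the gas phase.

At B3LYP-D3(BJ)/def2-SVP the reaction energy of the cyclopropyl member is -45.3 kcal/mol and that of the isopropoxy member -50.4 kcal/mol; the difference comes to 5.1 kcal/mol, and the lower value belongs to the isopropoxy member.

Taken at ωB97M-V/def2-TZVP, the reaction energy is -36.9 kcal/mol in the cyclopropyl member's case and -41.4 kcal/mol in the isopropoxy member's: a difference of 4.5 kcal/mol, and the isopropoxy member lies lower.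

The difference, the isopropoxy member's reaction energy less the cyclopropyl member's, is itself a reaction energy: that of a formal exchange, the isopropoxy member's reaction run forwards and the cyclopropyl member's run backwards.

Putting ωB97M-V/def2-TZVP in place of B3LYP-D3(BJ)/def2-SVP shifts the cyclopropyl member's reaction energy by +8.4 kcal/mol and the isopropoxy member's by +9.0 kcal/mol; the difference was -5.1 kcal/mol and becomes -4.5 kcal/mol: a change of 0.6 kcal/mol.

In this class, where 480 pairs of 376 reactions are counted, a reaction energy shifts by 8.2 kcal/mol in the median, a difference by 0.8 kcal/mol (sizes only); eight in ten differences change by 1.7 kcal/mol at most; ranking is possible at B3LYP-D3(BJ)/def2-SVP for 374 pairs: at ωB97M-V/def2-TZVP the ranking comes out the same in 318, opposite in 3, too close to call in 53; this pair was itself counted.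

On a further pair from this class, estimate the difference at ωB97M-V/def2-TZVP by the one at B3LYP-D3(BJ)/def2-SVP; eight times out of ten the two lie within 1.7 kcal/mol; the ranking is kept in 318 of 374 ranked pairs; the 0.8 kcal/mol of a difference compares with 8.2 kcal/mol for a reaction energy on its own: at least double; what is measured is the change of level, not the error of either level.

Held against that rule, this pair's difference changes by 0.6 kcal/mol, within the rule's 1.7 kcal/mol; the isopropoxy member stays the lower member, at B3LYP-D3(BJ)/def2-SVP and at ωB97M-V/def2-TZVP.

How often such an estimate holds was counted on some computed cases of the class; for further cases it may hold less often.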